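Student: If you only have the drawn structures of this fragmentation, how high would you put its barrier, and what does the saddle point look like?

Let us begin with what the forecaster could see. It had the structures, the list of bonds that change, the method and the medium, and the questions. It had no energy, no length and no bond order from the calculation. The reactant is `C[N:7]([NH:1][N:9]=O)[CH2:8]C`. N7 carries a methyl group, the ethyl group through C8, and N1. N1 carries a hydrogen and N9, and N9 is the nitrogen of the nitroso group. The products are `C[CH2:8][N:9]=O` and `[H]/[N:1]=[N:7]\C`. Reading the two sides against each other, C8-N9 forms, C8-N7 breaks and N1-N9 breaks. N7-N1 rises to a double bond. The reacting atoms C8, N7, N1 and N9 form a ring of four atoms at the transition state, so the ethyl carbon has to pass from one end of the nitrogen chain to the other.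

From that picture the forecaster reasoned that a saturated carbon crossing between two nitrogens that are not neighbours would be an awkward move. It reasoned that this carbon has no lone pair and no pi system that could ease the crossing. The alkyl groups were expected to help hardly at all. The nitroso group was expected to weaken the bond from N1 to N9, but the forecaster thought it would also make N9 a poorer partner for the incoming carbon. The forecaster judged that the gain from the new double bond between the nitrogens would arrive too far along the path to ease the crossing. On the geometry, the forecaster pictured the migrating carbon about midway between its two nitrogens, with its old bond to N7 expected to be stretched beyond a normal single bond. The bond from N1 to N9 should start short, the forecaster thought, and it should be stretched to a smaller degree. With old bonds partly gone and new ones partly made, the forecaster expected a transition state near the middle of the path.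

Now to the optimised structures, starting with the bond that the ethyl carbon gives up. The reactant minimum has C8-N7 at 1.47 Å at the reactant end of the path, and the saddle point has C8-N7 at 2.07 Å at the transition state. On this length, the forecast of 2.10 Å for C8-N7 came out 0.03 Å too long, which counts as a hit. The nitrogen-nitrogen bond to the nitroso group comes next: the calculation finds N1-N9 at 1.33 Å at the reactant end of the path and N1-N9 at 1.92 Å at the transition state. The forecast of 1.75 Å for N1-N9 came out 0.17 Å too short. For the new bond of the ethyl carbon, C8-N9 at the transition state, 2.19 Å, is longer than C8-N7, 2.07 Å.

Lengths alone say nothing on how far each bond has changed, and for that a convention is needed: the charges are IAO charges and the bond orders are of Wiberg's kind, in the IAO basis, at B3LYP-D3(BJ)/def2-SVP. By that measure C8-N9 has covered 35% of the way to its product bond order at the transition state, while C8-N7 has covered 57% of the way to its product bond order. For the third bond, N1-N9 has covered 62% of the way to its product bond order. The link between the two nitrogens that stay joined shows an N7-N1 bond order of 1.33. Across the set, the three forming and breaking bonds have made 51% of their change in bond order on average, and along the path the bonds change in one stage. Concerning the place of the saddle point on the path, the blind forecast that the transition state would be central holds: the saddle point is central.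

That leaves your question about the height. For the energies, the level is ωB97M-V/def2-TZVP//B3LYP-D3(BJ)/def2-SVP in the gas phase and the energies are given in electronic energy, unless something else is named; a barrier is counted from the minimum at the reactant end of the path. The fragmentation itself has a reaction energy in electronic energy between the minima at the two ends of the path at ωB97M-V/def2-TZVP//B3LYP-D3(BJ)/def2-SVP in the gas phase that comes to 21.1 kcal/mol. The climb to the four-membered saddle point comes out as a barrier in electronic energy above the minimum at the reactant end of the path at ωB97M-V/def2-TZVP//B3LYP-D3(BJ)/def2-SVP in the gas phase that comes to 85.6 kcal/mol. Here the blind forecast of 44.0 kcal/mol for the barrier in electronic energy above the minimum at the reactant end of the path at ωB97M-V/def2-TZVP//B3LYP-D3(BJ)/def2-SVP in the gas phase came out 41.6 kcal/mol too low.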